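`C[S@:1](=[O:5])[CH2:7][CH2:8]C1CC1`

How do I read this sulfoxide step from its structures, and how far does its barrier depend on the kind of calculation?

Begin at the sulfur, S1: it carries a methyl group, the oxygen O5 and the methylene carbon C7, and it is drawn with a defined configuration. The whole reaction as drawn is `C[S@:1](=[O:5])[CH2:7][CH2:8]C1CC1>>C[S:1][OH:5].C1CC1[CH:8]=[CH2:7]`. As drawn, from left to right, this step is a sulfoxide syn elimination.

Now look along the chain. From S1 it runs through C7 to C8, a second methylene carbon, and C8 carries a cyclopropyl group, a ring of three carbons. One of the two hydrogens on C8 is named H8, and that is the hydrogen to watch. The carbon that gives up this hydrogen stands next to the carbon that holds the sulfur, and the oxygen that receives it sits on that same sulfur. The methyl group and the three-membered ring stand at the two ends of the reacting stretch, and none of their bonds is among those that change.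

Here is what changes. The H8-C8 bond breaks and the H8-O5 bond forms, which carries that hydrogen from carbon to oxygen. The C7-S1 bond breaks, and one molecule becomes two. The C8-C7 bond rises to a double bond, and the S1-O5 bond drops to a single bond. The products are `C[S:1][OH:5]`, in which S1 bears the methyl group and a new hydroxy group, and `[CH2:7]=[CH:8]C1CC1`, in which the new double bond has the cyclopropyl ring on C8 and a methylene end at C7.

The geometries come from B3LYP-D3(BJ)/def2-SVP; the barriers, electronic energies in the gas phase, count from the reactant at its lowest located minimum. +13.1 kcal/mol: by so much this step's barrier moves from B3LYP-D3(BJ)/def2-SVP, 24.8 kcal/mol, to ωB97M-V/def2-TZVP, 37.9 kcal/mol. The 60 steps of its class computed alike show +12.1 kcal/mol in the median for that change, eight of ten between +9.3 kcal/mol and +13.9 kcal/mol: this step lies inside that span. In eight of ten or more of these steps the class's median, added to the barrier at B3LYP-D3(BJ)/def2-SVP, gave the barrier at ωB97M-V/def2-TZVP to within 2.8 kcal/mol: on a next step of the class computed alike allow for that much. On this step itself 24.8 kcal/mol with the median added gives 36.9 kcal/mol, 1.0 kcal/mol from the 37.9 kcal/mol at ωB97M-V/def2-TZVP: within that allowance; with nothing added the two barriers lie 13.1 kcal/mol apart; this step is itself among the 60 steps counted.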